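Which bonds form and break between the two sides of `C[B:4](C)[O:1][CH:5]=[CH2:7].FC(F)(F)[CH:9]=[O:3]>>C[B:4](C)[O:3][C@@H:9](C(F)(F)F)[CH2:7][CH:5]=[O:1]`, and what is the reaction energy of this step? The ring of atoms in which the bonds change has six members, B4, O1, C5, C7, C9 and O3, and at the transition state it is a chair. As drawn, from left to right, this step is an aldol addition of a boron enolate to an aldehyde over a ring of six in which boron passes from the enolate's oxygen to the aldehyde's. The left side holds two molecules. One is the enolate `[CH2:7]=[CH:5][O:1][B:4](C)C`: B4 carries two methyl groups and is bonded to O1, and O1 stands on C5, which is double-bonded to the methylene end C7. The other is the aldehyde `[O:3]=[CH:9]C(F)(F)F`, whose carbon C9 carries a trifluoromethyl group and is double-bonded to O3. The right side holds one molecule, `C[B:4](C)[O:3][C@H:9]([CH2:7][CH:5]=[O:1])C(F)(F)F`. Two bonds are new there: C7-C9, which joins the methylene end of the enolate to the aldehyde carbon, and B4-O3. One bond is gone: O1-B4. C5-O1 rises to a double bond, and C5 is the carbon of a new aldehyde group. C7-C5 drops to a single bond, and O3-C9 drops to a single bond. C9 now bears four different groups and is drawn with one defined configuration. Throughout this class two molecules become one; both reaction energies are differences between the separate, relaxed molecules of the two sides, product side less reactant side; a single level serves throughout, B3LYP-D3(BJ)/def2-SVP in the gas phase, for geometries and harmonic frequencies too; free energies are for ideal gases at 298.15 K, each species at 1 atm; the entropy term of a correction is minus that temperature times the change of entropy, so a loss of entropy gives it a plus sign. This step's reaction energy is -38.9 kcal/mol in electronic energy and -22.5 kcal/mol in free energy: a correction of +16.4 kcal/mol. The entropy term alone comes to +13.8 kcal/mol: the product is one molecule where two moved and turned freely, and that motion is now vibration; the rest of the correction, +2.6 kcal/mol, is zero-point energy and thermal enthalpy. Class aside, over 30,148 computed steps in which two molecules become one, none larger than 28 non-hydrogen atoms, the middle one of the corrections is +18.1 kcal/mol; four in five stay between +16.0 kcal/mol and +19.8 kcal/mol; a step of an unknown class can go by the rule by the count of molecules: add 18.1 kcal/mol to its electronic reaction energy, with a margin of 2.1 kcal/mol. That count is mostly of cycloadditions, though, and a whole class of any kind can lie outside its margin, often at about 15 kcal/mol. The 70 steps counted for this class have their median correction at +16.3 kcal/mol, and four in five of the corrections lie between +15.0 kcal/mol and +16.9 kcal/mol; this step's own correction lies inside that range. The reaction energy in free energy of a further step of this class is estimated as its electronic reaction energy plus 16.3 kcal/mol, the margin being 1.3 kcal/mol (how far that range reaches from its median: at least four in five of the counted steps stay within that margin); the two margins come from how far the corrections scatter; the error of the level itself is in neither. Here the rule by the count of molecules yields -20.8 kcal/mol and the calculation -22.5 kcal/mol: a gap of 1.7 kcal/mol, inside that rule's margin of 2.1 kcal/mol. Worked with the class's median, -38.9 kcal/mol plus 16.3 kcal/mol comes to -22.6 kcal/mol, which lies 0.1 kcal/mol from the computed -22.5 kcal/mol, inside the class's margin of 1.3 kcal/mol; on this step the class's rule is the closer of the two.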